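Which bonds have to be made, and which broken, in `CC(=O)/[CH:7]=[N+:5](\C)[CH2-:8].CO[C:4](C)=[CH2:2]>>CO[C@:4]1(C)[CH2:8][N:5](C)[C@H:7](C(C)=O)[CH2:2]1`?

The step drawn here, read from left to right, is a 1,3-dipolar cycloaddition of an azomethine ylide to an alkene.

Two bonds have to be made, C7-C2 and C8-C4, and the drawing shows none broken outright. Let us take the molecules one at a time. The ylide `[CH2-:8]/[N+:5](C)=[CH:7]/C(C)=O` is a chain of three atoms, C7, N5 and C8. C8 is a methylene end with the formal negative charge. N5 bears the formal positive charge and a methyl group, and it is double bonded to C7. C7 carries one hydrogen and an acetyl group. The alkene `[CH2:2]=[C:4](C)OC` has C2 as its methylene end, while C4 carries a methoxy group and a methyl group. C7-C2 joins the acetyl-bearing carbon to that methylene end. C8-C4 joins the methylene end of the ylide to the carbon with the methoxy group. C2-C4 drops to a single bond. In `CO[C@@:4]1(C)[CH2:2][C@@H:7](C(C)=O)[N:5](C)[CH2:8]1` the atoms C7, N5, C8, C4 and C2 make up a five-membered ring, and N5 is a neutral nitrogen with a single bond to C7. C4 and C7 are drawn as stereocentres.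

The structures are the gas-phase ones throughout, and a solvent model is laid on them in single-point calculations; the zero of every barrier is the separated molecules; all barriers rest on electronic energies from B3LYP-D3(BJ)/def2-SVP. This step's barrier stands at 8.3 kcal/mol in the gas phase and at 11.3 kcal/mol in a conductor-like polarizable continuum model of acetonitrile: a change of +3.0 kcal/mol. With 168 steps of this class counted, the median shift of the barrier is +2.4 kcal/mol; eight of ten lie between +1.6 kcal/mol and +3.5 kcal/mol; this step belongs to those counted and lies within that span. As for a further step of this class, add 2.4 kcal/mol to its barrier in the gas phase to estimate the one in the conductor-like model of acetonitrile, plus or minus 1.1 kcal/mol (so far does the span reach from its median); the margin is as wide as the shift scatters in the class and says nothing of a model's accuracy. Carried out on this step, the rule gives 8.3 kcal/mol plus 2.4 kcal/mol, that is 10.7 kcal/mol, beside 11.3 kcal/mol computed in the conductor-like model of acetonitrile, and that leaves 0.6 kcal/mol, inside the margin; with nothing added the gap would be 3.0 kcal/mol.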